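The step under discussion is this one: `[Pd:5]([C@@H:6]([CH2:4]c1ccccc1Cn1cnc(C#N)c1/N=C/c1ccc(Cl)cc1)C(OC)=O)([Cl:2])<-[P:3](C(C)(C)C)(C(C)(C)C)c1c(-c2ccccc2)cccc1>>[PdH:5]<-1(<-[CH:6](C(OC)=O)=[CH:4]1c1c(Cn2cnc(C#N)c2/N=C/c2ccc(cc2)Cl)cccc1)(<-[P:3](C(C)(C)C)(C(C)(C)C)c1ccccc1-c1ccccc1)[Cl:2]`. Read the substrate from its far end. A chlorophenyl ring carries an imine carbon, and the imine nitrogen sits on an imidazole ring, on the carbon next to the one bearing a nitrile. The imidazole nitrogen beside that imine-bearing carbon leads through a methylene group to a benzene ring. The neighbouring position of that ring carries C4, which holds H4 and one further hydrogen. C4 is bonded to C6, and C6 carries a methyl ester and is bonded to Pd5, where the walk ends. The ligands of Pd5 at the start include a biphenylyl di-tert-butylphosphine and chloride. The source of both geometries and energies is a neural network potential, OrbMol v2. As drawn, Pd5-H4 forms, and C4-H4 breaks; C4 joins Pd5 as part of the bound alkene. The step is the loss of a beta hydrogen from a palladium alkyl to the metal.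

The drawing fixes the connections and leaves matters of shape open. Does anything already tie H4 to the metal before the step begins? The drawing omits it, but at the start H4 and C4 are already held by Pd5, an agostic contact. Which atoms face one another across Pd5 at each end of the step? At the start C6 stands across Pd5 from P3, at the end the former H4 from Cl2; rearranged forms were not computed. How do the aryl group on C4 and the ester on C6 lie about the new alkene? The bound alkene ends with its two groups on opposite sides of the double bond. This is one step of the cycle, from a complex taken as formed.

The migrating hydrogen comes first in the geometry. C4-H4 goes from 1.18 Å in the starting form to 1.70 Å at the top of the barrier. Pd5-H4 moves from 1.55 Å at the top of the barrier to 1.52 Å in the final form. The carbon contacts on the metal come next. In the starting form Pd5-C4 is 2.37 Å, at the top of the barrier 2.30 Å. Pd5-C6 is 2.02 Å in the starting form, 2.13 Å at the top of the barrier and 2.33 Å in the final form. At the top of the barrier C6-C4 is 1.40 Å; it is 1.49 Å in the starting form and 1.36 Å in the final form. The remaining ligands complete the picture. Pd5-P3 moves from 2.42 Å in the starting form to 2.36 Å at the top of the barrier and to 2.29 Å in the final form. Pd5-Cl2 is 2.33 Å in the starting form, 2.38 Å at the top of the barrier and 2.41 Å in the final form.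

OrbMol v2 imitates ωB97M-V/def2-TZVPD, and a small network taught at that level on similar steps corrected the electronic energies. All the energies given here carry that correction. The measure is gas-phase electronic energy, from the first minimum, if nothing else is said. The step makes a climb of 5.7 kcal/mol in electronic energy to the saddle point and carries 4.9 kcal/mol as the free energy of activation at 298 K and one atmosphere (low modes treated after Grimme). A single starting conformer lies behind the barrier. Counted from the start, the final form is 2.2 kcal/mol higher in electronic energy. In free energy at 298 K, end minus start is 2.4 kcal/mol. The correction enters the electronic energy only, and the thermal terms are the potential's own. Zero-point energy is left out of the electronic energies, and a hydrogen moves in this step.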